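`CO[C@H:4]1[CH:2]=[C:6](C(=O)N(C)C)[C:8]1=O>>CO/[CH:4]=[CH:2]/[C:6](C(=O)N(C)C)=[C:8]=O`

`CO[C@@H:4]1[CH:2]=[C:6](c2ccccn2)[C:8]1=O>>CO/[CH:4]=[CH:2]/[C:6](c1ccccn1)=[C:8]=O`

Each of the two reactions drawn here, read from left to right, is an electrocyclic ring opening of a cyclobutenone to a vinylketene.

The dimethylcarbamoyl member and the 2-pyridyl member share the same ring and the same bond changes. Each starts from a cyclobutenone, a four-membered carbon ring with one ketone and one double bond. Going round the ring, C8 is the ketone carbon, C4 carries a methoxy group and a hydrogen, C2 carries a hydrogen, and C6 carries the group that varies. In both members one bond breaks: C8-C4, the ring single bond between the ketone carbon and the methoxy-bearing carbon. That opens the ring, and no bond forms between atoms that were apart. C6-C2 drops to a single bond, while C2-C4 and C8-C6 each rise to a double bond.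

The one change is the group on C6. The dimethylcarbamoyl member has an amide joined to C6 through its carbonyl carbon, and the 2-pyridyl member has a pyridine ring joined to C6 through the carbon next to its nitrogen. C6 is no end of the breaking bond, but it is bonded directly to C8, which is. Each product is an open-chain vinylketene: C8 and C6 are the ketene carbons, the oxygen stays on C8, and C4 at the vinyl end carries the methoxy group.

A gap is called only where it is larger than 1.0 kcal/mol; the barriers are given in electronic energy, in the gas phase; the energies at both levels rest on the geometries optimised at B3LYP-D3(BJ)/def2-SVP; a barrier means, for both members, the height above the reactant at its lowest located minimum.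

At B3LYP-D3(BJ)/def2-SVP, the dimethylcarbamoyl member has a barrier of 20.2 kcal/mol and the 2-pyridyl member one of 20.9 kcal/mol; at 0.7 kcal/mol apart the two are too close to call.

For the dimethylcarbamoyl member the barrier at ωB97M-V/def2-TZVP is 23.5 kcal/mol, for the 2-pyridyl member it is 25.3 kcal/mol; the dimethylcarbamoyl member's is the lower by 1.8 kcal/mol.

Between B3LYP-D3(BJ)/def2-SVP and ωB97M-V/def2-TZVP the two barriers move by +3.3 kcal/mol (the dimethylcarbamoyl member) and +4.4 kcal/mol (the 2-pyridyl member): the gap (the 2-pyridyl member's barrier less the dimethylcarbamoyl member's) goes from +0.7 kcal/mol to +1.8 kcal/mol and so moves by 1.1 kcal/mol.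

Across 350 counted pairs of 307 reactions in this class, barriers move by 3.1 kcal/mol in the median, gaps by 0.5 kcal/mol, each taken without its sign; in eight of ten pairs the gap moves by 0.9 kcal/mol at most; where the gap is called at B3LYP-D3(BJ)/def2-SVP, in 237 pairs, the order holds at ωB97M-V/def2-TZVP in 192, turns in none and is too close to call in 45; this pair is among those counted.

If a further pair of this class is in question, take the gap at B3LYP-D3(BJ)/def2-SVP as the estimate of the gap at ωB97M-V/def2-TZVP, usually to within 0.9 kcal/mol; a barrier by itself moves by 3.1 kcal/mol in the median, at least twice as far as a gap (0.5 kcal/mol); these numbers are on the change of level alone, not on how true either level is.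

This pair's gap moves by 1.1 kcal/mol, beyond the allowance of 0.9 kcal/mol; the order of the two is too close to call at B3LYP-D3(BJ)/def2-SVP and called at ωB97M-V/def2-TZVP, with the dimethylcarbamoyl member the lower.

How often such an estimate holds was counted on some computed cases of the class; for further cases it may hold less often.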